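For `C[C:8](C)=[C:6]=O.O=[C:7]=[CH:9]c1cccs1>>C[C:8]1(C)[C:6](=O)[C@H:9](c2cccs2)[C:7]1=O`, the bonds to be made are C8-C7 and C6-C9. As drawn, from left to right, this step is a [2+2] cycloaddition of two ketenes to a cyclobutane-1,3-dione. In dimethylketene, `C[C:8](C)=[C:6]=O`, C8 bears two methyl groups and is double-bonded to C6, and C6 is double-bonded to oxygen. In the other ketene, `O=[C:7]=[CH:9]c1cccs1`, C7 is double-bonded to oxygen and to C9, and C9 bears one hydrogen and a thiophene ring, attached through the ring carbon next to sulfur. The new bonds cross between the molecules: C8-C7 joins the methyl-bearing end of dimethylketene to the central carbon of its partner, and C6-C9 joins the central carbon of dimethylketene to the thiophene-bearing end of its partner. No bond breaks outright; C8-C6 drops to a single bond, and C9-C7 drops to a single bond. In the product, `C[C:8]1(C)[C:6](=O)[CH:9](c2cccs2)[C:7]1=O`, C8, C6, C9 and C7 make up a four-membered ring, with the carbonyl carbons C6 and C7 opposite each other. C8 has four carbon neighbours, and C9 has three carbon neighbours and one hydrogen. Every barrier here is an electronic energy at B3LYP-D3(BJ)/def2-SVP; every barrier is taken from the separated molecules; the structures are the gas-phase ones throughout, and a solvent model is laid on them in single-point calculations. For this step a barrier of 5.3 kcal/mol in the gas phase stands beside one of 2.4 kcal/mol in a conductor-like polarizable continuum model of toluene, and the shift is -2.9 kcal/mol. With 51 steps of this class counted, this change of medium moves the barrier by -2.5 kcal/mol in the median; -3.5 kcal/mol to -1.7 kcal/mol covers eight of ten steps; this step, itself counted, lies within that span. Turning to a further step of this class, take 2.5 kcal/mol off its barrier in the gas phase to estimate the one in the conductor-like model of toluene; the margin that goes with the estimate is 1.0 kcal/mol, the span's greatest distance from the median; such a margin leaves the continuum model's own error aside. On the present step 5.3 kcal/mol less 2.5 kcal/mol comes out at 2.8 kcal/mol; computed in the conductor-like model of toluene, the barrier is 2.4 kcal/mol, so that 0.4 kcal/mol lies between the two, inside the margin; had nothing been taken off, 2.9 kcal/mol would lie between the two.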